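What is the barrier of the step `CO[C@@H:2]1[CH:6]=[C:8](Oc2ccccc2)[C:7]1=O>>CO/[CH:2]=[CH:6]\[C:8](Oc1ccccc1)=[C:7]=O`, and how does that number depend on where it is counted from and on the level of theory?

The ring holds four atoms: C2, C6, C8 and C7. C2 carries the methoxy group and one hydrogen, and C6 carries one hydrogen. C8 carries the phenoxy group and is joined to C6 by a double bond, while C7 is the carbonyl carbon, bonded to both C8 and C2. The C7-C2 bond breaks, C7-C8 and C6-C2 each rise to a double bond, and C8-C6 drops to a single bond.

As drawn, from left to right, this step is an electrocyclic ring opening of a cyclobutenone to a vinylketene.

The forecaster reasoned that losing the four-membered ring and gaining a new carbon-carbon pi bond should release energy. It expected the ketene, a high-energy group, to take part of that back, so the product side should lie below the reactant. In the forecaster's view the phenoxy group on C8 should stabilise the forming ketene, but this premise is mistaken, as an oxygen substituent on that carbon generally destabilises a ketene. The forecaster argued that the methoxy group on C2 should prefer to rotate outward, whereas the product as drawn would need inward rotation. It judged that inward sense less comfortable, so it expected a barrier above that of a simple cyclobutenone opening.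

For the energies of this answer, barriers are counted from the reactant at its lowest located minimum; unless something else is named they are given in electronic energy, in the gas phase, at ωB97M-V/def2-TZVP//B3LYP-D3(BJ)/def2-SVP. On this convention the step has a 40.7 kcal/mol barrier in electronic energy above the reactant at its lowest located minimum at ωB97M-V/def2-TZVP//B3LYP-D3(BJ)/def2-SVP in the gas phase. The blind forecast of 30.0 kcal/mol for the barrier in electronic energy above the reactant at its lowest located minimum at ωB97M-V/def2-TZVP//B3LYP-D3(BJ)/def2-SVP in the gas phase lies 10.7 kcal/mol under the calculated value.

The path itself also has a minimum on its reactant side, and this is a starting point of its own. From that minimum the climb comes out as a 39.1 kcal/mol barrier in electronic energy above the minimum at the reactant end of the path at ωB97M-V/def2-TZVP//B3LYP-D3(BJ)/def2-SVP in the gas phase.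

Next comes the level of theory, with the structures kept. Across the levels, the barrier in electronic energy above the reactant at its lowest located minimum in the gas phase, always with the saddle point and the minima on both sides as optimised at B3LYP-D3(BJ)/def2-SVP, comes to 36.6 kcal/mol at B3LYP-D3(BJ)/def2-SVP, 36.5 kcal/mol at B3LYP-D3(BJ)/6-31G(d), 41.4 kcal/mol at ωB97X-D/6-311+G(d,p), 41.9 kcal/mol at ωB97X-D/def2-SVP and 40.7 kcal/mol at ωB97M-V/def2-TZVP. Within the same functional, going from B3LYP-D3(BJ)/def2-SVP to B3LYP-D3(BJ)/6-31G(d)//B3LYP-D3(BJ)/def2-SVP, in electronic energy in the gas phase, moves the barrier, counted from the reactant at its lowest located minimum, by 0.1 kcal/mol, which counts as about the same. For the first of the other two functional and basis pairs, going from B3LYP-D3(BJ)/def2-SVP to ωB97X-D/def2-SVP//B3LYP-D3(BJ)/def2-SVP, in electronic energy in the gas phase, raises the barrier, counted from the reactant at its lowest located minimum, by 5.3 kcal/mol. Likewise, going from B3LYP-D3(BJ)/def2-SVP to ωB97X-D/6-311+G(d,p)//B3LYP-D3(BJ)/def2-SVP, in electronic energy in the gas phase, raises the barrier, counted from the reactant at its lowest located minimum, by 4.8 kcal/mol.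

The step leads to the vinylketene. The two sides stand at a 6.1 kcal/mol reaction energy in electronic energy between the separate, relaxed molecules of the two sides at ωB97M-V/def2-TZVP//B3LYP-D3(BJ)/def2-SVP in the gas phase. The blind forecast of -4.0 kcal/mol for the reaction energy in electronic energy between the separate, relaxed molecules of the two sides at ωB97M-V/def2-TZVP//B3LYP-D3(BJ)/def2-SVP in the gas phase lies 10.1 kcal/mol under the calculated value. The path has a 4.5 kcal/mol reaction energy in electronic energy between the minima at the two ends of the path at ωB97M-V/def2-TZVP//B3LYP-D3(BJ)/def2-SVP in the gas phase. The geometry's own level has a -0.2 kcal/mol reaction energy in electronic energy between the minima at the two ends of the path at B3LYP-D3(BJ)/def2-SVP in the gas phase.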